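I start with the ring of five reacting atoms at the saddle point of `CC(=O)/[CH:4]=[N+:5](/C)[O-:7].COC[CH:9]=[CH2:1]>>COC[C@H:9]1[C@@H:4](C(C)=O)[N:5](C)[O:7][CH2:1]1`: C4, N5, O7, C1 and C9.

As drawn, from left to right, this step is a 1,3-dipolar cycloaddition of a nitrone to an alkene.

I read the left side. C4 is double-bonded to N5 and carries the carbonyl group. N5 carries a methyl group and O7. N5 has a formal plus charge, and O7 has a formal minus charge. In the other molecule, C9 is double-bonded to C1, and C9 carries the methoxymethyl group. C1 is the methylene end.

Now the right side. C4-C9 is a new bond. O7-C1 is a new bond. So two bonds form. C4-N5 drops to a single bond. C9-C1 drops to a single bond. The formal charges are gone from the product.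

I note the shape. The saddle point is exo, and s-trans at the carbonyl group on C4. The saddle point and the minima on both sides were optimised at B3LYP-D3(BJ)/def2-SVP. Every other level here is a single point on those geometries.

Two questions are open. How high is the barrier at the geometry's own level? And what shift does each other level bring against it?

Here the level is B3LYP-D3(BJ)/def2-SVP in the gas phase, energies are told in electronic energy and a barrier is measured from the separated molecules, save where something else is named.

I begin at home, where the calculation finds a barrier that comes to 6.2 kcal/mol in electronic energy above the separated molecules at B3LYP-D3(BJ)/def2-SVP in the gas phase. Between the two sides I write down a reaction energy of -30.2 kcal/mol in electronic energy between the separate, relaxed molecules of the two sides at B3LYP-D3(BJ)/def2-SVP in the gas phase.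

Now I take the dispersion term away and keep the basis set. This leaves a barrier that comes to 17.0 kcal/mol in electronic energy above the separated molecules at B3LYP/def2-SVP//B3LYP-D3(BJ)/def2-SVP in the gas phase. The two sides of the step then stand at a reaction energy of -20.6 kcal/mol in electronic energy between the separate, relaxed molecules of the two sides at B3LYP/def2-SVP//B3LYP-D3(BJ)/def2-SVP in the gas phase. I can state the term's share directly: at B3LYP-D3(BJ)/def2-SVP, in electronic energy, the D3(BJ) dispersion term lowers the barrier, counted from the separated molecules, by 10.8 kcal/mol.

Next I change one thing again. The dispersion term returns, and the basis set is the new one. I get a barrier that comes to 12.7 kcal/mol in electronic energy above the separated molecules at B3LYP-D3(BJ)/def2-TZVP//B3LYP-D3(BJ)/def2-SVP in the gas phase. Beside it I put a reaction energy of -21.9 kcal/mol in electronic energy between the separate, relaxed molecules of the two sides at B3LYP-D3(BJ)/def2-TZVP//B3LYP-D3(BJ)/def2-SVP in the gas phase. I record the shift: going from B3LYP-D3(BJ)/def2-SVP to B3LYP-D3(BJ)/def2-TZVP//B3LYP-D3(BJ)/def2-SVP, in electronic energy in the gas phase, raises the barrier, counted from the separated molecules, by 6.5 kcal/mol.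

I keep that basis set and switch to another functional. Here the saddle point stands at a barrier that comes to 12.4 kcal/mol in electronic energy above the separated molecules at M06-2X/def2-TZVP//B3LYP-D3(BJ)/def2-SVP in the gas phase. The two sides show a reaction energy of -33.4 kcal/mol in electronic energy between the separate, relaxed molecules of the two sides at M06-2X/def2-TZVP//B3LYP-D3(BJ)/def2-SVP in the gas phase. The shift is plain: going from B3LYP-D3(BJ)/def2-SVP to M06-2X/def2-TZVP//B3LYP-D3(BJ)/def2-SVP, in electronic energy in the gas phase, raises the barrier, counted from the separated molecules, by 6.2 kcal/mol.

One functional remains on my list, on the same basis set. It gives a barrier that comes to 11.1 kcal/mol in electronic energy above the separated molecules at PBE0-D3(BJ)/def2-TZVP//B3LYP-D3(BJ)/def2-SVP in the gas phase. For the two sides I note a reaction energy of -30.8 kcal/mol in electronic energy between the separate, relaxed molecules of the two sides at PBE0-D3(BJ)/def2-TZVP//B3LYP-D3(BJ)/def2-SVP in the gas phase. I close the list with its shift: going from B3LYP-D3(BJ)/def2-SVP to PBE0-D3(BJ)/def2-TZVP//B3LYP-D3(BJ)/def2-SVP, in electronic energy in the gas phase, raises the barrier, counted from the separated molecules, by 4.9 kcal/mol.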